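`C[N+:4](C)([O-:9])[CH2:7][CH2:2]C(=O)C(F)(F)F>>C[N:4](C)[OH:9].O=C(C(F)(F)F)[CH:2]=[CH2:7]`

`CN(C)C(=O)[CH2:2][CH2:7][N+:4](C)(C)[O-:9]>>CN(C)C(=O)[CH:2]=[CH2:7].C[N:4](C)[OH:9]`

As drawn, from left to right, either reaction is a Cope elimination.

One group separates the two structures: on the carbonyl carbon attached to C2, the trifluoroacetyl member carries a trifluoromethyl group, and the dimethylcarbamoyl member carries a dimethylamino group in its place. Each reactant is an amine oxide. N4 bears two methyl groups, the chain carbon C7 and the oxygen O9, with a formal positive charge on N4 and a formal negative charge on O9. C7 is a methylene carbon bonded to C2, and C2 bears H2 and the varied carbonyl group. The reactant of the trifluoroacetyl member is a ketone, and that of the dimethylcarbamoyl member is an amide. In both reactions, the H2-O9 bond forms, the H2-C2 bond breaks, the C7-N4 bond breaks, and C2-C7 rises to a double bond. The changed group stands directly on C2, a reacting atom whose bond to H2 breaks and which becomes one end of the new double bond. Both reactions give dimethylhydroxylamine, with the former H2 on O9. The second product is a vinyl ketone from the trifluoroacetyl member and an acrylamide from the dimethylcarbamoyl member.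

A gap is called only where it is larger than 1.0 kcal/mol; the level B3LYP-D3(BJ)/def2-SVP and the gas phase apply to every barrier here; the geometries come from B3LYP-D3(BJ)/def2-SVP for both kinds of energy, the harmonic frequencies from the same level; the two barriers have the same kind of zero: the reactant at its lowest located minimum; the free energies are for 298.15 K, each molecule taken as an ideal gas at 1 atm. For the trifluoroacetyl member the barrier in electronic energy is 9.3 kcal/mol, for the dimethylcarbamoyl member it is 11.7 kcal/mol; the gap is 2.4 kcal/mol, and the lower barrier is the trifluoroacetyl member's. In free energy one finds a barrier of 4.3 kcal/mol for the trifluoroacetyl member and of 9.0 kcal/mol for the dimethylcarbamoyl member: the two lie 4.7 kcal/mol apart, and the trifluoroacetyl member has the lower barrier. Between electronic energy and free energy the two barriers move by -5.0 kcal/mol (the trifluoroacetyl member) and -2.7 kcal/mol (the dimethylcarbamoyl member); taken as the dimethylcarbamoyl member's barrier less the trifluoroacetyl member's, the gap is +2.4 kcal/mol in electronic energy and +4.7 kcal/mol in free energy, a move of 2.3 kcal/mol. Across 65 counted pairs of 82 reactions in this class, the sizes of the moves have these medians: 4.5 kcal/mol for a barrier, 0.9 kcal/mol for a gap; for eight of ten gaps the move is 1.5 kcal/mol or less; of the 57 pairs with a called gap in electronic energy the order is the same in free energy for 46, the other way round for none and too close to call for 11; the class's count takes in this pair too. With a further pair of the class in view, carry the gap over from electronic energy to free energy unchanged and allow 1.5 kcal/mol, which covers eight cases of ten; a barrier by itself moves by 4.5 kcal/mol in the median, at least twice as far as a gap (0.9 kcal/mol); what is counted is what the change of the kind of energy does to a pair's gap, not the error of the harmonic treatment. This pair's gap moves by 2.3 kcal/mol, beyond the allowance of 1.5 kcal/mol; the pair's order holds: the trifluoroacetyl member has the lower barrier in electronic energy and in free energy.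

How often such an estimate holds was counted on some computed cases of the class; for further cases it may hold less often.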